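`CC[C:2]#[N+:3][O-:6].O=C1C=C(Cl)C(=O)[CH:1]=[CH:8]1`
`CC[C:2]#[N+:3][O-:6].O=C1C=CC(=O)[CH:5]=[C:4]1Cl`

All four paths start from the same two molecules, the nitrile oxide `CC[C:2]#[N+:3][O-:6]` and the chloroquinone `O=C1C=CC(=O)C(Cl)=C1`. In every path two bonds form, one from C2, the carbon of the nitrile oxide, and one from O6, its oxygen. Both go to the two carbons of a single double bond in the quinone ring, and that double bond drops to a single bond. The triple bond C2-N3 as drawn becomes a double bond, and at each transition state the reacting atoms form a ring of five atoms.

What has to be known next is which double bond takes part, and which way round. The quinone has two candidates. One joins two hydrogen-bearing carbons, C1 and C8 in `O=C1C=C(Cl)C(=O)[CH:1]=[CH:8]1`, and C1 is the carbon whose carbonyl neighbour is attached to the chlorine-bearing carbon. The other carries the chlorine itself, on C4, with hydrogen on C5, as labelled in `O=C1C=CC(=O)[CH:5]=[C:4]1Cl`. Two double bonds and two orientations make four paths.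

Path 1 forms C2-C8 and O6-C1 and leads to `CC[C:2]1=[N:3][O:6][C@@H:1]2C(=O)C(Cl)=CC(=O)[C@H:8]12`. Path 4 forms C2-C5 and O6-C4, placing the oxygen on the chlorine-bearing carbon, and leads to `CC[C:2]1=[N:3][O:6][C@:4]2(Cl)C(=O)C=CC(=O)[C@H:5]12`. Path 2 forms C2-C1 and O6-C8 and leads to `CC[C:2]1=[N:3][O:6][C@H:8]2C(=O)C=C(Cl)C(=O)[C@@H:1]12`. Path 3 forms C2-C4 and O6-C5, placing the carbon on the chlorine-bearing carbon, and leads to `CCC1=NO[C@@H]2C(=O)C=CC(=O)[C@]12Cl`.

Three things are open. How far have the new bonds come at each transition state? How high is each barrier? Can the calculation separate the four at all?

The progress of a bond needs a definition: by bond order is meant the Wiberg bond order in the IAO basis, at B3LYP-D3(BJ)/def2-SVP. Take path 1. Its transition state has C2-C8 at 2.13 Å and O6-C1 at 2.23 Å at the transition state of path 1, and on average the two forming bonds stand at 31% of their change in bond order. How high does that structure stand? Here the convention has to be fixed: unless something else is named, an energy here is an electronic energy at ωB97M-V/def2-TZVP on geometries from B3LYP-D3(BJ)/def2-SVP in the gas phase, and a barrier is counted from the separated molecules. This path has a barrier on path 1 of 6.8 kcal/mol in electronic energy above the separated molecules at ωB97M-V/def2-TZVP//B3LYP-D3(BJ)/def2-SVP in the gas phase.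

Path 4 faces the same two questions. The optimised structure has C2-C5 at 2.09 Å and O6-C4 at 2.31 Å at the transition state of path 4, and on average the two forming bonds stand at 29% of their change in bond order. This path comes to a barrier on path 4 of 7.8 kcal/mol in electronic energy above the separated molecules at ωB97M-V/def2-TZVP//B3LYP-D3(BJ)/def2-SVP in the gas phase.

Path 2 uses the double bond of path 1 in the opposite orientation. The calculation finds C2-C1 at 2.14 Å and O6-C8 at 2.20 Å at the transition state of path 2, and on average the two forming bonds stand at 32% of their change in bond order. This path shows a barrier on path 2 of 6.4 kcal/mol in electronic energy above the separated molecules at ωB97M-V/def2-TZVP//B3LYP-D3(BJ)/def2-SVP in the gas phase.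

Path 3 remains. Its structure has C2-C4 at 2.12 Å and O6-C5 at 2.15 Å at the transition state of path 3, and on average the two forming bonds stand at 34% of their change in bond order. This path has a barrier on path 3 of 9.5 kcal/mol in electronic energy above the separated molecules at ωB97M-V/def2-TZVP//B3LYP-D3(BJ)/def2-SVP in the gas phase.

Now the four heights can be set side by side. Across the series the calculation spans a range of 3.1 kcal/mol between the lowest and the highest value of the barrier in electronic energy above the separated molecules at ωB97M-V/def2-TZVP//B3LYP-D3(BJ)/def2-SVP in the gas phase in the series. The highest barrier in electronic energy above the separated molecules at ωB97M-V/def2-TZVP//B3LYP-D3(BJ)/def2-SVP in the gas phase in the series is 9.5 kcal/mol, on path 3. What separates paths 2 and 4? Going from path 2 to path 4 raises the barrier in electronic energy above the separated molecules at ωB97M-V/def2-TZVP//B3LYP-D3(BJ)/def2-SVP in the gas phase by 1.4 kcal/mol, from 6.4 kcal/mol to 7.8 kcal/mol. And paths 1 and 2? The barrier in electronic energy above the separated molecules at ωB97M-V/def2-TZVP//B3LYP-D3(BJ)/def2-SVP in the gas phase of path 2 and that of path 1 lie 0.4 kcal/mol apart, which counts as about the same. Path 2 and path 1 lie too close to name a winner.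

What sets the transition states apart? How evenly the two new bonds advance is one question, and the structures give a synchronicity of 0.88 at the transition state of path 1 and a synchronicity of 0.74 at the transition state of path 4. For the remaining two, the calculation has a synchronicity of 0.92 at the transition state of path 2 and a synchronicity of 0.94 at the transition state of path 3. Does one new bond stand out on path 4? At the transition state of path 4, C2-C5 is further along than O6-C4. Where along the way do these saddle points lie? The transition state is early in all four paths.

One question is left, that of the four products, each with its new five-membered ring. For these the calculation gives the order directly: in rising order of the reaction energy in electronic energy between the separate, relaxed molecules of the two sides at ωB97M-V/def2-TZVP//B3LYP-D3(BJ)/def2-SVP in the gas phase: path 4, -44.0 kcal/mol; path 1, -42.0 kcal/mol, and path 2, -41.6 kcal/mol, about the same; path 3, -38.8 kcal/mol.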